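Start with the groups at the reacting atoms in `CCC(=O)[C:6]1=[CH:1][C@@H:4]2CC[C@H:9]1[C:3]2=[O:7]>>CCC(=O)[C:6]1=[CH:9]CC[CH:4]=[CH:1]1.[C-:3]#[O+:7]`: you see the carbonyl carbon C3, double-bonded to O7 and bridging C4 and C9. As drawn, from left to right, this step is a cheletropic loss of carbon monoxide from a cyclic ketone to a diene. What is the molecule on the left? The left side, `CCC(=O)[C:6]1=[CH:1][C@@H:4]2CC[C@H:9]1[C:3]2=[O:7]`, is a bridged bicyclic ketone: a six-membered ring of C6, C1, C4, two methylene carbons and C9, spanned by C3 between C4 and C9. What sits next to that bridge? C4 and C9 each carry one hydrogen and one methylene neighbour. C4 is also joined to C1, which bears a hydrogen, and C9 to C6, which bears the propanoyl group. C6 and C1 share the ring double bond, so the propanoyl carbonyl is attached directly to an alkene carbon. What stands on the right? You find two molecules: carbon monoxide, `[C-:3]#[O+:7]`, and `CCC(=O)[C:6]1=[CH:9]CC[CH:4]=[CH:1]1`, a six-membered ring with the propanoyl group on C6. Which bonds are gone? C4-C3 breaks and C9-C3 breaks. Which bonds are new? Within the ring, C4-C1 rises to a double bond, C6-C9 rises to a double bond, and C1-C6 drops to a single bond. C3-O7, double on the left, is the triple bond of carbon monoxide on the right. The comparison is of electronic energies in the gas phase; each reaction energy is taken between the separate, relaxed molecules of the two sides; the two levels differ in how the energy is computed, not in the structures: the geometries are those of B3LYP-D3(BJ)/def2-SVP. At B3LYP/def2-SVP this step's reaction energy is 7.1 kcal/mol; at B3LYP-D3(BJ)/def2-SVP it is 11.1 kcal/mol; the shift is +4.0 kcal/mol. Over 454 counted steps of this class, the median shift is +3.7 kcal/mol, with eight of ten between +2.7 kcal/mol and +4.2 kcal/mol; this step is among those counted and lies inside that span. For a further step of this class, the class's rule gives that step's reaction energy at B3LYP-D3(BJ)/def2-SVP as the one at B3LYP/def2-SVP plus 3.7 kcal/mol, usually to within 1.0 kcal/mol, that span's farthest reach from its median; that margin is on the change of level alone. For this step the rule yields 7.1 kcal/mol plus 3.7 kcal/mol, that is 10.8 kcal/mol; the value computed at B3LYP-D3(BJ)/def2-SVP is 11.1 kcal/mol; the two values lie 0.3 kcal/mol apart, inside the margin.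

How often such an estimate holds was counted on some computed cases of the class; for further cases it may hold less often.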